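The bonds to be made in `C[C:8]#[N+:6][CH2-:7].C[C:4]#[C:5]c1ccccc1F>>C[C:8]1=[N:6][CH2:7][C:4](C)=[C:5]1c1ccccc1F` are C8-C5 and C7-C4, and no bond is drawn as breaking. The step drawn here, read from left to right, is a 1,3-dipolar cycloaddition of a nitrile ylide to an alkyne.

The two molecules are the nitrile ylide `C[C:8]#[N+:6][CH2-:7]` and the alkyne `C[C:4]#[C:5]c1ccccc1F`. In the ylide, N6 stands between C8 and C7 and carries the formal positive charge. C7 is a methylene end with the formal negative charge, and it bears two hydrogen atoms and no other group. C8 carries a methyl group. In the alkyne, C4 carries a methyl group and C5 carries a phenyl ring, and that ring has a fluorine atom on the ring carbon next to the one joined to C5.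

The new bonds pair the ends of the ylide with the alkyne carbons in one definite way. C8-C5 joins the methyl-bearing carbon of the ylide to the alkyne carbon that holds the fluorinated phenyl ring. C7-C4 joins the methylene end to the alkyne carbon that holds the methyl group. With these two bonds closed, the product is `C[C:8]1=[N:6][CH2:7][C:4](C)=[C:5]1c1ccccc1F`, a five-membered ring made of C8, N6, C7, C4 and C5.

In that ring, C5-C4 is drawn as a double bond, where the alkyne has it drawn as a triple bond. The carbon-nitrogen triple bond of the ylide appears in the product as a double bond, and C7 stands in the ring as a methylene group between N6 and C4. The formal charges of the ylide have no counterpart in the product, which is drawn neutral. Of the four carbons that take part in the new bonds, C8 and C4 carry a methyl group, C5 carries the fluorinated phenyl ring, and C7 carries hydrogen atoms alone.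

A bond's progress is the share made of its change in Wiberg bond order from end to end of the path; the energies, electronic, in the gas phase, at B3LYP-D3(BJ)/def2-SVP, count from the complex of the two partners. 11.7 kcal/mol up to the saddle point, -84.6 kcal/mol from end to end of the path. At the saddle point C8-C5 measures 2.49 Å (bond order 0.17) and C7-C4 measures 2.47 Å (bond order 0.21). The 207 steps of its class, computed alike, have a median of 19% for how far the two forming bonds have come at the saddle point, and eight of ten lie between 16% and 20%; here it is 18% on the mean: this step lies inside that span. Halved at the median of their reaction energies, -86.8 kcal/mol, these steps show a median of 18% at the saddle points of the more downhill half and of 19% in the other half: within a point of each other: in this class the two halves do not part; this step is of the less downhill half. From class to class: of the 167 classes computed alike, the third whose median reaction energies are the most downhill (-107.9 kcal/mol to -35.0 kcal/mol) has its classes' saddle points at a median of 26%, the middle third 39%, the third at the uphill end (-7.8 kcal/mol to +38.4 kcal/mol) 51%; this step's class, at -86.8 kcal/mol, is of the first third; for related steps textbooks know this direction, the more downhill the earlier the saddle point, as the Hammond postulate. Eight of ten or more of the steps of this step's class keep within 3 points of its median; allow for as much on a next step of the class.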